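I look at the two reactants, `[H]/N=C(/N)[CH:7]=[O:4]` and `C=[C:2](C)[O:5]C`, and at the product `[H]/N=C(/N)[CH:7]([O:4][C:2](=C)C)[O:5]C`. The forecaster thought at once of a four-centre exchange. It pictured the aldehyde group slipping formally into the carbon-oxygen bond of the enol ether. The forecaster expected such an exchange to be costly. It reasoned that the four reacting atoms would make a tight ring with poor orbital support.

I read the bonds off the structures myself. O5-C7 forms. C2-O4 forms. C2-O5 breaks. C7-O4 drops to a single bond. Good. Now the forecaster's reasons, one at a time.

The forecaster argued that the bond to be given up should be a firm one, since the oxygen lone pair would conjugate with the neighbouring double bond. It thought the aldehyde oxygen would be a poor nucleophile. It reasoned that substitution at an unsaturated carbon should be awkward. On the other side, the forecaster thought the amidine group next to the aldehyde carbon would pull electron density away by induction, so that the methoxy oxygen should attach there with some ease. It reasoned that the methyl-bearing carbon of the enol ether could carry some cationic character. The forecaster assumed that counting the barrier from the separate reactants should bring it down slightly.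

For the geometry, the forecaster expected the new bond from the aldehyde oxygen to the enol ether carbon to be fairly well made, since that carbon would have to keep both oxygens. It expected the old bond to the methoxy oxygen to be clearly stretched. The forecaster judged that both changes should be about evenly accomplished, and that the energy balance would be close to even. It concluded that the transition state should be central.

Bond orders (Wiberg, IAO basis) and IAO charges are ours, at B3LYP-D3(BJ)/def2-SVP on the geometries of the RGD1 data set. The saddle point and the energies are that set's own: electronic energies at B3LYP-D3/TZVP in the gas phase, each side as the set optimised it, each molecule on its own. The set assigned the saddle point to this reaction with a trained classifier, and it reports no path followed from it at a DFT level.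

I take the geometry before anything else. The reacting atoms form a ring of four atoms at the saddle point. I ask about the new bond at the enol ether carbon. The optimised saddle point has a C2-O4 distance of 1.92 Å at the transition state. Against that number: the forecast of 1.75 Å for C2-O4 is 0.17 Å shorter than the calculated value. Next I check the bond that breaks. Here I find a C2-O5 distance of 1.77 Å. The forecast of 1.85 Å for C2-O5 is 0.08 Å longer than the calculated value and counts as a hit. The third bond is the one at the aldehyde carbon, and the structure shows an O5-C7 distance of 1.53 Å.

Now, how far has each bond changed? By bond order, O5-C7 stands at 77% of its change in bond order, and C2-O4 stands at 42% of its change in bond order. For the breaking bond, C2-O5 stands at 52% of its change in bond order. I set the two forming bonds side by side: O5-C7 is further along than C2-O4 at the transition state. The carbonyl bond itself carries a C7-O4 bond order of 1.18 at the transition state. One figure for all three: on average the three forming and breaking bonds stand at 57% of their change in bond order. On where the saddle point lies, the blind forecast that the transition state would be central holds: the saddle point is central.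

Energies last. For the balance between the two sides, the computed result is a -11.9 kcal/mol reaction energy. At this level, counted from the separate reactants, that is more downhill than the near-even balance the forecaster expected. The way back meets a reverse barrier above the product that comes to 64.3 kcal/mol. In the forward direction the calculation finds a 52.5 kcal/mol barrier above the separate reactants. As for the height: the blind forecast of 56.0 kcal/mol for the barrier lies 3.5 kcal/mol over the calculated value.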